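As drawn in `C[C:9](C)=[N+:6]=[N-:3].C[C:2](C=O)=[CH2:5]>>C[C:9]1(C)[N:6]=[N:3][CH2:5][C@@:2]1(C)C=O`, two methyl groups sit on C9, a methyl group and a formyl group sit on C2, and C5 is an unsubstituted methylene end carrying two hydrogens. One molecule is dimethyldiazomethane: C9 is doubly bonded to N6, which carries a positive formal charge, and N6 is bonded in turn to the terminal N3, which carries a negative one. The other is methacrolein, an aldehyde whose carbonyl carbon is attached directly to C2, one end of the carbon-carbon double bond C2-C5. The two molecules join at two sites: C9-C2 forms between the substituted carbons, and N3-C5 forms between the terminal nitrogen and the methylene end. C9-N6 drops to a single bond, and C2-C5 drops to a single bond. The product holds a new ring of five atoms and no formal charges. In it, C9 bears one nitrogen and three carbons, C2 bears four carbons and is a stereocentre, and C5 is a ring methylene between C2 and N3.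

30 reactions that we have computed ourselves make up a card (a summary in numbers, counted over reactions of one class) of this reaction's class: each is, as drawn, a 1,3-dipolar cycloaddition of a diazo compound to an alkene; they all pair a diazo compound with 1,1-dicyanoethene, N-allylmaleimide, or a monosubstituted or 1,1-disubstituted alkene; for each the path counted is the one that bonds the substituted carbon of the alkene to the carbon end of the dipole. The level is ωB97M-V/def2-TZVP//B3LYP-D3(BJ)/def2-SVP in the gas phase, the energies are electronic, and a barrier counts from the separated molecules. With 14.1 kcal/mol as their median, eight of ten of the card's barriers fall between 9.1 kcal/mol and 20.5 kcal/mol. For a member left out, the estimate by the others' median lies 3.9 kcal/mol from its calculated barrier on the mean; it comes within two kcal/mol for 30% of the members. This reaction's own estimate, made without it, is 14.2 kcal/mol. The barrier that the calculation finds for this reaction is 9.9 kcal/mol. Of the card's barriers eight in ten fill a range, and this one lies inside it. The estimate missed by 4.3 kcal/mol, too high; that is about as large as the card's mean error of 3.9 kcal/mol. At the saddle point, C9-C2 measures 2.26 Å to 2.42 Å in eight of ten of the card's reactions, 2.32 Å by the card's estimate and 2.39 Å in the calculation; N3-C5 measures 1.92 Å to 2.17 Å in eight of ten of the card's reactions, 2.10 Å by the card's estimate and 2.02 Å in the calculation.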